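In the reaction `CC(=O)/[CH:8]=[N+:3](/C)[O-:5].N#C/[CH:6]=[CH:4]/C#N>>CC(=O)[C@H:8]1[N:3](C)[O:5][C@@H:4](C#N)[C@@H:6]1C#N` the nitrone carbon C8 bears an acetyl group, N3 bears a methyl group, and O5 carries the formal negative charge, while the alkene `N#C/[CH:6]=[CH:4]/C#N` has one cyano group on each of C6 and C4. Two bonds form, C8-C6 and O5-C4, while C8-N3 and C6-C4 each drop to a single bond, and the atoms C8, N3, O5, C4 and C6 close a ring of five. In the second member, `C/[CH:8]=[N+:3](/C)[O-:5].N#C/[CH:6]=[CH:4]/C#N>>C[C@H:8]1[N:3](C)[O:5][C@@H:4](C#N)[C@@H:6]1C#N`, a methyl group stands on C8 in place of the acetyl group, and nothing else differs. The group that varies thus sits on an atom that gains a bond.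

The forecaster reasoned that the two cyano groups would make the alkene a good acceptor of electrons from the filled orbital of the nitrone. A methyl group on C8 was thought to raise that filled orbital and strengthen the donation. An acetyl group should lower it, and it should also give up part of its conjugation as C8 turns tetrahedral. The forecaster concluded that the methyl member would have the lower barrier, and it guessed the size of the gap.

The setting, unless another is named: electronic energy, ωB97M-V/def2-TZVP//B3LYP-D3(BJ)/def2-SVP, the gas phase, with a barrier measured from the separated molecules. As to the ranking of the two members, the blind forecast that the methyl member would have the lower barrier holds: the barrier in electronic energy above the separated molecules at ωB97M-V/def2-TZVP//B3LYP-D3(BJ)/def2-SVP in the gas phase for the acetyl member, 7.3 kcal/mol, is higher than that for the methyl member, 6.0 kcal/mol. The blind forecast of 3.5 kcal/mol for the gap by which the methyl member would lie below the other, both barriers taken in electronic energy above the separated molecules at ωB97M-V/def2-TZVP//B3LYP-D3(BJ)/def2-SVP in the gas phase, came out 2.2 kcal/mol too large. In the calculation, the barrier in electronic energy above the separated molecules at ωB97M-V/def2-TZVP//B3LYP-D3(BJ)/def2-SVP in the gas phase of the acetyl member lies 1.3 kcal/mol above that of the methyl member.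

Bond orders are Wiberg bond orders in the IAO basis and charges are IAO charges, at B3LYP-D3(BJ)/def2-SVP. The varied group stands on C8. The bonds to ask about next are C8-C6, which ends on that carbon, and then O5-C4, which closes the ring. The two members are about the same in the share of its change in bond order that C8-C6 has made, the share of its change in bond order that O5-C4 has made, the charge on O5 and the charge on C4, all at the transition state. Within the acetyl member, C8-C6 and O5-C4 are about equally far along at the transition state of the acetyl member. The transition state is central in both members. At the transition state the reacting atoms form a ring of five atoms in both members, and in the acetyl member the carbonyl group is s-trans, its oxygen on the side of its bond to C8 away from the double bond C8-N3.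

C8 itself carries the varied group, and here the charge on C8 at the transition state of the acetyl member, -0.06 e, is more negative than that at the transition state of the methyl member, 0.01 e. At the other end of C8-C6, the acetyl member shows C6 with a charge of -0.19 e at the transition state of the acetyl member and the methyl member shows C6 with a charge of -0.21 e at the transition state of the methyl member.

At the end of the step, the reaction energy in electronic energy between the separate, relaxed molecules of the two sides at ωB97M-V/def2-TZVP//B3LYP-D3(BJ)/def2-SVP in the gas phase for the methyl member, -30.6 kcal/mol, is lower than that for the acetyl member, -29.0 kcal/mol. For the barriers once more, the barrier in electronic energy above the separated molecules at B3LYP-D3(BJ)/def2-SVP in the gas phase for the methyl member, 1.6 kcal/mol, is lower than that for the acetyl member, 4.8 kcal/mol.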